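We begin at the board with a ring: at the saddle point of `C[S:2][O:7][CH2:9][C:6]#[C:1]c1ccoc1>>C[S@@:2](=[O:7])[C:1](c1ccoc1)=[C:6]=[CH2:9]`, the reacting atoms form a ring of five atoms, S2, O7, C9, C6 and C1.

Let us walk through the reactant. A methyl group stands on S2, S2 is bonded to O7, O7 to the methylene carbon C9, and C9 to C6. C6 is triply bonded to C1, and C1 carries the furan ring. Across the arrow, C1-S2 forms and C9-O7 breaks. C6-C9 rises to a double bond, and so does O7-S2. C1-C6 is triple on the left and double on the right.

As drawn, from left to right, this step is a [2,3]-sigmatropic rearrangement of a propargylic sulfenate to an allenyl sulfoxide.

Our geometries all come from one place. The saddle point and the minima on both sides were optimised at B3LYP-D3(BJ)/def2-SVP, and every other level on our board is a single point on those geometries. How high is the barrier at each level? And where does the product stand against the reactant at each of them?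

The setting, unless another is named: electronic energy, B3LYP-D3(BJ)/def2-SVP, the gas phase, with a barrier measured from the reactant at its lowest located minimum.

For the opening entry, the calculation gives a barrier that comes to 22.5 kcal/mol above the reactant at its lowest located minimum, in electronic energy at B3LYP-D3(BJ)/def2-SVP in the gas phase. With the dispersion term left out, we write down a barrier that comes to 26.1 kcal/mol above the reactant at its lowest located minimum, in electronic energy at B3LYP/def2-SVP//B3LYP-D3(BJ)/def2-SVP in the gas phase. The third entry on the board is a barrier that comes to 23.5 kcal/mol above the reactant at its lowest located minimum, in electronic energy at ωB97M-V/def2-TZVP//B3LYP-D3(BJ)/def2-SVP in the gas phase.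

Now we turn to the far end of the path, in a column of its own. We start that column with a reaction energy of 6.9 kcal/mol between the reactant and the product, each at its lowest located minimum, in electronic energy at B3LYP-D3(BJ)/def2-SVP in the gas phase. Under it goes a reaction energy of 10.4 kcal/mol between the reactant and the product, each at its lowest located minimum, in electronic energy at B3LYP/def2-SVP//B3LYP-D3(BJ)/def2-SVP in the gas phase. The column closes with a reaction energy of -2.2 kcal/mol between the reactant and the product, each at its lowest located minimum, in electronic energy at ωB97M-V/def2-TZVP//B3LYP-D3(BJ)/def2-SVP in the gas phase.

One term of the geometries' own level still has a line to itself, back at the saddle point. At B3LYP-D3(BJ)/def2-SVP, in electronic energy, the D3(BJ) dispersion term lowers the barrier, counted from the reactant at its lowest located minimum, by 3.6 kcal/mol.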